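`O=[N+]([O-])c1ccc([C@H:2]2[CH2:8][CH:4]=[N:5]2)cc1`

C8-C2 breaks, C8-C4 rises to a double bond, N5-C2 rises to a double bond and C4-N5 drops to a single bond: these four changes make up the reaction `O=[N+]([O-])c1ccc([C@H:2]2[CH2:8][CH:4]=[N:5]2)cc1>>O=[N+]([O-])c1ccc(/[CH:2]=[N:5]/[CH:4]=[CH2:8])cc1`. No new bond joins two atoms that are apart in the reactant. The reactant, `O=[N+]([O-])c1ccc([C@H:2]2[CH2:8][CH:4]=[N:5]2)cc1`, is a four-membered ring of three carbons and one nitrogen, and one bond of that ring is a carbon-nitrogen double bond. Going round the ring, the atoms are C2, C8, C4 and N5. C2 is a saturated ring carbon with one hydrogen and a benzene ring on it, and it is the one stereocentre of the reactant. C8 is a methylene group with two hydrogens, and it lies between C2 and C4. C4 carries one hydrogen. N5 carries neither a hydrogen nor a group, and its two neighbours are C2 and C4. The benzene ring bears a nitro group para to the ring carbon that is attached to C2, and neither the ring nor the nitro group has a bond on the list of changes.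

The product, `[CH2:8]=[CH:4]/[N:5]=[CH:2]/c1ccc([N+](=O)[O-])cc1`, holds no ring apart from the benzene ring. Its open chain runs C2, N5, C4, C8, with two double bonds separated by one single bond. The aryl group stays on C2, which keeps its hydrogen and has ceased to be a stereocentre. As drawn, the aryl group and C4 stand trans across the double bond at N5. C4 keeps its hydrogen, and C8 closes the chain as a methylene end with both of its hydrogens. The nitro group stays para on the benzene ring. Each hydrogen stays on its carbon, and one molecule goes in and one molecule comes out.

46 reactions that we have computed ourselves make up a card of this reaction's class: each, as drawn, a four-electron ring opening of a 1-azetine, each with a path that joins its two ends; all of them are computed here along the path that forms the new carbon-nitrogen double bond in the (E) form, and start from a 1-azetine with a group at position 4, the saturated carbon on nitrogen. A barrier counts from the minimum at the reactant end of the path; all energies are electronic, at ωB97M-V/def2-TZVP//B3LYP-D3(BJ)/def2-SVP in the gas phase. On the card the middle eight tenths of the barriers run from 26.7 kcal/mol to 34.4 kcal/mol, around a median of 30.6 kcal/mol. The card's test on itself: each member is left out in turn and given the median of the others; the mean absolute error is 2.3 kcal/mol, and 59% of the estimates lie within two kcal/mol. Made without this reaction, the estimate is 30.6 kcal/mol. The calculation gives a barrier of 30.9 kcal/mol. That lies inside the span of the card's middle eight tenths. At 0.3 kcal/mol too low, the estimate's miss is smaller than the card's mean error of 2.3 kcal/mol. At the saddle point, C8-C2: between 2.06 Å and 2.11 Å in eight of ten of the card's reactions, 2.09 Å by the card's estimate, 2.10 Å in the calculation. Judged by how far the bond changes have come, the transition state is central.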